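`C=C/[CH:3]=[N+:1](/C)[O-:2].[CH2:7]=[O:5]`

A vinyl group and one hydrogen sit on C3, and a methyl group sits on N1, in the reaction as drawn: `C=C/[CH:3]=[N+:1](/C)[O-:2].[CH2:7]=[O:5]>>C=C[C@H:3]1[N:1](C)[O:2][CH2:7][O:5]1`. As drawn, from left to right, this step is a 1,3-dipolar cycloaddition of a nitrone to a carbonyl group. The left side has two molecules. One is the nitrone, where C3 is double-bonded to N1, N1 carries a formal positive charge, and O2, singly bonded to N1, carries a formal negative charge. The other is formaldehyde, with C7 double-bonded to O5 and two hydrogens on C7. The right side has one neutral molecule, built on a saturated five-membered ring of C3, N1, O2, C7 and O5. The new bonds are C3-O5 and O2-C7. C3-N1 drops to a single bond, and O5-C7 drops to a single bond. The formal charges on N1 and O2 are gone. C7 now carries two oxygens, and C3 is a stereocentre, drawn as one configuration. The geometries come from B3LYP-D3(BJ)/def2-SVP and stay the same at both levels; a reaction energy is the difference between the separate, relaxed molecules of the two sides; electronic energies in the gas phase are used throughout. The reaction energy of this step is -14.4 kcal/mol at B3LYP-D3(BJ)/def2-SVP, -8.8 kcal/mol at B3LYP-D3(BJ)/def2-TZVP; that is a shift of +5.6 kcal/mol. Within the class, over 36 counted steps, the median shift is +7.9 kcal/mol, with eight of ten between +5.9 kcal/mol and +9.0 kcal/mol; this step is among those counted and lies under that span. For a further step in this class, add 7.9 kcal/mol to the value at B3LYP-D3(BJ)/def2-SVP, and the result estimates its reaction energy at B3LYP-D3(BJ)/def2-TZVP; the margin is 2.0 kcal/mol, as far as that span reaches from the median; such a margin covers the move from one level to the other and says nothing of the error left at the second. On this step: -14.4 kcal/mol plus 7.9 kcal/mol gives -6.5 kcal/mol; the value computed at B3LYP-D3(BJ)/def2-TZVP is -8.8 kcal/mol; the difference, 2.3 kcal/mol, is outside the margin. With the geometries unchanged, a better level, ωB97M-V/def2-TZVP, gives this step a reaction energy of -21.4 kcal/mol.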